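Which bonds have to be made and broken in `Br[C:9]#[N+:3][O-:2].COC[C:6](C(=O)OC)=[CH2:7]>>COC[C@:6]1(C(=O)OC)[C:9](Br)=[N:3][O:2][CH2:7]1`?

As drawn, from left to right, this step is a 1,3-dipolar cycloaddition of a nitrile oxide to an alkene.

Two bonds form, C9-C6 and O2-C7, and none breaks as drawn: every pair of atoms joined in the reactants stays joined in the product. C9-N3 drops to a double bond, and C6-C7 drops to a single bond.

What are the two molecules? The nitrile oxide `[O-:2][N+:3]#[C:9]Br` is a short chain: a bromine on C9, C9 joined to N3 by a triple bond, and N3 joined to O2. N3 carries a formal positive charge and O2 a formal negative one. The alkene `[CH2:7]=[C:6](COC)C(=O)OC` has its double bond between C6 and C7, and it carries no formal charge.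

What stands at the reacting atoms? C9 carries the bromine and no hydrogen. C6 carries two groups: a methyl ester, whose carbonyl carbon is bonded directly to C6, and a methoxymethyl group, in which a methylene stands between C6 and the ether oxygen. C7 is a methylene end, with two hydrogens and no other group. N3 and O2 carry no substituent.

Which atom goes to which? As drawn, C9 bonds to the substituted carbon C6, and O2 bonds to the methylene end C7.

What does the product look like? The product `COC[C@@:6]1(C(=O)OC)[CH2:7][O:2][N:3]=[C:9]1Br` holds a five-membered ring of one oxygen, one nitrogen and three carbons. Going round it, C6 is joined to C9, C9 to N3, N3 to O2, O2 to C7, and C7 back to C6. The bromine stays on C9, which is doubly bonded to N3 in the ring. C6 has four carbon neighbours and no hydrogen; it is a stereocentre, drawn with one configuration. The ester and methoxymethyl groups stay on it, and the product carries no formal charges.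

What shape do the reacting atoms take at the saddle point? There C9, N3, O2, C7 and C6 form a ring of five atoms, and the ester carbonyl group is s-trans to the C6-C7 double bond.

How far a bond has come means the share that it has made of its change in Wiberg bond order between the path's two ends; energies are electronic, at B3LYP-D3(BJ)/def2-SVP, in the gas phase, counted from the complex of the two partners.

The barrier comes to 11.0 kcal/mol, the reaction energy to -40.9 kcal/mol.

The saddle point has C9-C6 at 2.31 Å (bond order 0.23) and O2-C7 at 2.24 Å (bond order 0.25).

25%: so far, on the mean, the two forming bonds have come at the saddle point; over 1,461 steps of the class, computed alike, the median is 26%, and the middle eight tenths run from 21% to 31%: this step lies inside that span.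

Up to a reaction energy of -34.6 kcal/mol, their median, these steps make up the more downhill half, with saddle points at a median of 24%; the other half at 29%: in this class the bonds have come less far at the saddle points of the more downhill steps; this step is of the more downhill half.

Beside two other classes computed alike, from the most downhill on, each with its median reaction energy and the median of how far the bonds have come at its saddle points: this step's class, 1,461 steps: -34.6 kcal/mol, 26%; a transfer of two hydrogens from formic acid to a carbonyl group, drawn as one step, 66 steps: -17.7 kcal/mol, 42%; a retro-hetero-Diels-Alder loss of carbon dioxide from a 3,6-dihydro-2-pyranone to a diene, 409 steps: -0.4 kcal/mol, 53%.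

Within 5 points of the median of this step's class: there lie eight of ten or more of its steps, and so much a next step of the class has to allow for; less far the more downhill that next step is. For steps of this kind the more reliable ωB97M-V/def2-TZVP puts the reaction energy about 10 kcal/mol lower than B3LYP-D3(BJ)/def2-SVP does, which would make it about -51 kcal/mol for this step. At ωB97M-V/def2-TZVP the median reaction energy for this step's class would be about -45 kcal/mol in place of -34.6 kcal/mol.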